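`COC(=O)[C:4]([C:9](C)=[CH2:2])=[CH2:1].c1coc([CH:5]=[O:7])n1`

Two bonds have to be made here, C1-C5 and C2-O7, in `COC(=O)[C:4]([C:9](C)=[CH2:2])=[CH2:1].c1coc([CH:5]=[O:7])n1>>COC(=O)[C:4]1=[C:9](C)[CH2:2][O:7][C@@H:5](c2ncco2)[CH2:1]1`. C1-C5 joins a methylene end of the diene to the aldehyde carbon, and C2-O7 joins the other methylene end to the aldehyde oxygen. The step drawn here, read from left to right, is a hetero-Diels-Alder reaction of a diene with a heterodienophile. C1-C4 drops to a single bond, C9-C2 drops to a single bond, C5-O7 drops to a single bond, and C4-C9 rises to a double bond. The ester group stays on C4, the methyl stays on C9, and the oxazole ring rides along on C5. What closes is a ring of six atoms: C1, C4, C9, C2, O7 and C5. The transition state in the calculation is exo.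

What I want from the calculation is one number: how high is the barrier? Then come the awkward questions. From where is it counted, and does it stay put under another method or medium?

Unless the sentence names something else, read every energy as electronic energy at ωB97M-V/def2-TZVP on geometries from B3LYP-D3(BJ)/def2-SVP in the gas phase and every barrier as measured from the separated molecules. The transition state carries a barrier of 22.8 kcal/mol at ωB97M-V/def2-TZVP//B3LYP-D3(BJ)/def2-SVP in the gas phase, in electronic energy, above the separated molecules. The path itself starts at a minimum, though, the complex of the two partners. That same transition state then carries a barrier of 28.4 kcal/mol at ωB97M-V/def2-TZVP//B3LYP-D3(BJ)/def2-SVP in the gas phase, in electronic energy, above the complex of the two partners. How far apart do the two zeros lie? Counted from the complex of the two partners the barrier in electronic energy at B3LYP-D3(BJ)/def2-SVP in the gas phase is 7.1 kcal/mol higher than counted from the separated molecules. The depth of the complex is no sharp number here: in a double-zeta basis close partners borrow each other's basis functions, and that lowers both the complex and the transition state by a few kcal/mol against the separated molecules.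

Now keep the structures and swap only the method. How far does the count move? Level after level on the same structures (the saddle point and the minima on both sides, from B3LYP-D3(BJ)/def2-SVP), the barrier in electronic energy above the separated molecules in the gas phase reads 17.1 kcal/mol at B3LYP-D3(BJ)/def2-SVP, 22.9 kcal/mol at M06-2X/def2-TZVP, 22.9 kcal/mol at ωB97X-D/6-311+G(d,p), 21.2 kcal/mol at ωB97X-D/def2-SVP and 22.8 kcal/mol at ωB97M-V/def2-TZVP. Taken one at a time against the level of the geometries, going from B3LYP-D3(BJ)/def2-SVP to M06-2X/def2-TZVP//B3LYP-D3(BJ)/def2-SVP, in electronic energy in the gas phase, raises the barrier, counted from the separated molecules, by 5.8 kcal/mol. Next in line, going from B3LYP-D3(BJ)/def2-SVP to ωB97X-D/6-311+G(d,p)//B3LYP-D3(BJ)/def2-SVP, in electronic energy in the gas phase, raises the barrier, counted from the separated molecules, by 5.8 kcal/mol. The third shift is of the same kind: going from B3LYP-D3(BJ)/def2-SVP to ωB97X-D/def2-SVP//B3LYP-D3(BJ)/def2-SVP, in electronic energy in the gas phase, raises the barrier, counted from the separated molecules, by 4.1 kcal/mol.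

Last comes the medium. What does a continuum around the molecules do to the count? For the one solvent, the barrier, counted from the separated molecules, moves by 0.9 kcal/mol on the way from the gas phase into a conductor-like polarizable continuum model of acetonitrile, at B3LYP-D3(BJ)/def2-SVP, in electronic energy: the two values count as about the same, and the barrier, counted from the separated molecules, moves by 0.4 kcal/mol on the way from the gas phase into the SMD (solvation model based on density) continuum model of acetonitrile, at B3LYP-D3(BJ)/def2-SVP, in electronic energy: the two values count as about the same. For the other solvent, the barrier, counted from the separated molecules, moves by 0.4 kcal/mol on the way from the gas phase into a conductor-like polarizable continuum model of toluene, at B3LYP-D3(BJ)/def2-SVP, in electronic energy: the two values count as about the same, and the barrier, counted from the separated molecules, moves by 0.4 kcal/mol on the way from the gas phase into the SMD (solvation model based on density) continuum model of toluene, at B3LYP-D3(BJ)/def2-SVP, in electronic energy: the two values count as about the same.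

Where does the step lead? The step shows a -20.4 kcal/mol reaction energy at B3LYP-D3(BJ)/def2-SVP in the gas phase, in electronic energy, between the minima at the two ends of the path. The step has a -23.0 kcal/mol reaction energy at ωB97M-V/def2-TZVP//B3LYP-D3(BJ)/def2-SVP in the gas phase, in electronic energy, between the minima at the two ends of the path.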